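Let us look at what sits on the reacting atoms in the step as we draw it: `CCO[C:3](CCC/[CH:4]=[CH:1]/[CH:6]=[CH2:2])=[CH2:9]>>CCO[C@:3]12CCC[C@@H:4]1[CH:1]=[CH:6][CH2:2][CH2:9]2`. We see an ethoxy group on C3, and C3 is double-bonded to C9, a bare methylene end. Three methylene groups link C3 to C4. From C4 runs a conjugated stretch, with C4 double-bonded to C1, C1 joined to C6, and C6 double-bonded to C2, the second methylene end. Two bonds form, C2-C9 and C4-C3. In the drawing, C1-C4, C2-C6 and C9-C3 drop to single bonds, and C6-C1 rises to a double bond. The drawn product has a six-membered ring fused to a five-membered ring. The ethoxy group stays on C3, now at the ring fusion.

As drawn, from left to right, this step is an intramolecular Diels-Alder reaction.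

What would we guess from the drawing alone? The forecaster reasoned that the ethoxy group would concentrate nucleophilic character on C9. C2 would be the natural partner for that carbon. The forecaster expected C2-C9 to change before C4-C3 because C3 would become a quaternary carbon bearing oxygen. The forecaster reasoned that the path would run in one stage because the diene should offer no group strong enough to support a zwitterion. The forecaster judged that the alkene would be no strongly activated partner, and that the tether would add to the cost of the barrier. The forecaster reasoned that both partners would stay neutral, and that the transition state should sit midway, neither early nor late.

Now we walk the path, and we begin by agreeing on terms: the level is B3LYP-D3(BJ)/def2-SVP in the gas phase, the energies are given in electronic energy and a barrier is counted from the minimum at the reactant end of the path, unless something else is named. Likewise, by bond order is meant the Wiberg bond order in the IAO basis, by charge the IAO charge.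

We keep our eyes on C2-C9 and C4-C3 as we set out: at 4% of the stretch of the path in which the bonds change, the electronic energy at B3LYP-D3(BJ)/def2-SVP in the gas phase is 11.9 kcal/mol above the minimum at the reactant end of the path, with C2-C9 at 2.62 Å (bond order 0.07), C4-C3 at 2.65 Å (0.05).

Where does the transition state lie? 43% of the stretch of the path in which the bonds change lies before the transition state.

We read the same two bonds, C2-C9 and C4-C3, once more: at 43% of the stretch of the path in which the bonds change, the electronic energy at B3LYP-D3(BJ)/def2-SVP in the gas phase is 24.3 kcal/mol above the minimum at the reactant end of the path, with C2-C9 at 2.11 Å (bond order 0.48), C4-C3 at 2.32 Å (0.30).

As for the place of this saddle point on the way, the blind forecast that the transition state would be central does not hold: at the transition state the two forming bonds stand, on average, at 39% of their change in bond order; under 40% counts as early and over 60% as late, so it is early; the per cent of the stretch measures something else, the place on the way.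

The blind forecast that the path would run in one stage holds: the path runs in one stage.

Do C2-C9 and C4-C3 change together or one after the other? The forecast that C2-C9 would change before C4-C3 along the path has the numbers leaning its way: they put C2-C9 ahead, though not by enough on every measure for a firm call.

Now the height of the pass. With the energies recomputed on the same geometries, we write down a barrier that comes to 28.9 kcal/mol above the minimum at the reactant end of the path, in electronic energy at ωB97M-V/def2-TZVP//B3LYP-D3(BJ)/def2-SVP in the gas phase. Next to it on the board goes a barrier that comes to 24.3 kcal/mol above the minimum at the reactant end of the path, in electronic energy at B3LYP-D3(BJ)/def2-SVP in the gas phase.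

The blind forecast of 24.0 kcal/mol for the barrier in electronic energy above the minimum at the reactant end of the path at B3LYP-D3(BJ)/def2-SVP in the gas phase proved 0.3 kcal/mol too low, which counts as a hit.

At 43% of the stretch of the path in which the bonds change, the path is not yet at its end: the energy there lies 50.1 kcal/mol above the minimum at the product end of the path. The calculation gives a reaction energy that comes to -25.8 kcal/mol between the minima at the two ends of the path, in electronic energy at B3LYP-D3(BJ)/def2-SVP in the gas phase.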